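`CC[O:9][C:8]1(CC2CCC2)[N:1]=[N:3]1`

What has to be broken and made at C8-N1, C8-N3 and N1-N3 in `CC[O:9][C:8]1(CC2CCC2)[N:1]=[N:3]1>>CC[O:9][C:8]CC1CCC1.[N:1]#[N:3]`? The step drawn here, read from left to right, is a loss of dinitrogen from a diazirine to a carbene. Look at the reactant, `CC[O:9][C:8]1(CC2CCC2)[N:1]=[N:3]1`, and ask what it is. You have a three-membered ring of C8, N1 and N3, with a double bond between the two nitrogens. C8 is the one carbon of that ring, and it has four neighbours: N1, N3, O9 of an ethoxy group, and the methylene carbon of a cyclobutylmethyl group. Which bonds change? C8-N1 and C8-N3 break, and you will find no new bond to a new partner anywhere in the step. What leaves? N1 and N3 depart as `[N:1]#[N:3]`, in which N1-N3, drawn double in the reactant, is a triple bond. And what remains? In `CC[O:9][C:8]CC1CCC1`, the carbene, C8 bears two bonds, one to O9 and one to the methylene carbon. Every species here is neutral as drawn.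

Barriers from the reactant at its lowest located minimum, in electronic energy, in the gas phase, on geometries optimised at B3LYP-D3(BJ)/def2-SVP. This step's barrier reads 28.5 kcal/mol at B3LYP/def2-SVP and 28.3 kcal/mol at B3LYP-D3(BJ)/def2-SVP, a move by -0.2 kcal/mol. Over 106 steps of the class, computed alike, that change has a median of -0.3 kcal/mol; its middle eight tenths run from -0.8 kcal/mol to +0.6 kcal/mol: this step lies inside that span. Little comes from the class's median move, -0.3 kcal/mol, so look to the allowance; take what B3LYP/def2-SVP gives for the barrier of a next step computed alike, add the class's median, and the result estimates the B3LYP-D3(BJ)/def2-SVP barrier within an allowance of 0.9 kcal/mol: in the class itself that held for eight of ten or more of the steps. With nothing added this step's barriers at B3LYP/def2-SVP and at B3LYP-D3(BJ)/def2-SVP lie 0.2 kcal/mol apart; after the median is added the sum, 28.2 kcal/mol, stands 0.1 kcal/mol away, within the allowance. This step is itself among the 106 steps counted.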